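Can you take me through two one-molecule reactions bond by bond, and then tell me what the calculation makes of each?

Gladly. Here is `[H]/[N:6]=[C:12](\N)[N:7]1C(=C)[CH:2]1[OH:14]>>C=C([N:7]=[C:12](N)[NH2:6])[CH:2]=[O:14]`, which we will call the first reaction. N6-H14 forms. O14-H14 breaks, and C2-N7 breaks. Now `C/[C:11](=[CH:15]/[CH-:1]O)[NH+:10]=[CH2:9]>>C[C:11]1=[CH:15][CH:1](O)[CH2:9][NH:10]1`, the second reaction. C1-C9 forms, and nothing in the chain breaks.

Let us look at what the molecules are. The starting material of the first reaction, `[H]/[N:6]=[C:12](\N)[N:7]1C(=C)[CH:2]1[OH:14]`, is built on a three-membered ring made of the nitrogen N7 and two carbons. One ring carbon carries a methylene group through a double bond that points out of the ring. The other ring carbon is C2, and it bears one hydrogen and the hydroxyl group made of O14 and H14. Outside the ring, N7 carries the carbon C12, which holds an amino group by a single bond and the imine nitrogen N6 by a double bond. N6 has one hydrogen of its own. Follow H14: it leaves O14 and arrives on N6. Trace the atoms H14, O14, C2, N7, C12 and N6 around: at the saddle point the reacting atoms form a ring of six atoms. C2-O14 rises to a double bond, C12-N7 rises to a double bond, and C12-N6 drops to a single bond. The product, `C=C([N:7]=[C:12](N)[NH2:6])[CH:2]=[O:14]`, is an open chain. C2 is now the carbon of an aldehyde group. The carbon next to it keeps its methylene group and holds N7. N7 is doubly bonded to C12, which now bears two amino groups, one of them N6 with the former H14 on it. The three-membered ring is gone, the hydroxyl group is gone, and an aldehyde is there that was absent at the start.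

The starting material of the second reaction, `C/[C:11](=[CH:15]/[CH-:1]O)[NH+:10]=[CH2:9]`, is an open chain of five atoms with formal charges at two places. At one end stands the methylene carbon C9, doubly bonded to N10, which has one hydrogen and a formal positive charge. N10 is joined to C11, which carries a methyl group and is drawn with a double bond to C15. C15 has one hydrogen and is joined to C1, the other end of the chain, which bears one hydrogen, a hydroxyl group and a formal negative charge. The two ends meet: C1-C9 forms, and C9-N10 drops to a single bond. The product, `C[C:11]1=[CH:15][CH:1](O)[CH2:9][NH:10]1`, is a five-membered ring of C1, C9, N10, C11 and C15, and every atom in it is drawn neutral. The double bond between C11 and C15 is drawn in the ring where it was drawn in the chain. The methyl group stays on C11, the hydroxyl group stays on C1, and N10 keeps its one hydrogen.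

Seven bonds to hydrogen can be counted in `[H]/N=C(\N)N1C(=C)C1O`: one on the imine nitrogen, two on the amino group, two on the methylene group, one on the ring carbon and one on the hydroxyl oxygen. Nine can be counted in `C=[NH+]/C(C)=C\[CH-]O`: two on the methylene end, one on the nitrogen, three on the methyl group, one on each of the two remaining chain carbons and one on the hydroxyl oxygen.

Both molecules carry a hydroxyl group on a carbon whose bonds change, both contain a carbon-nitrogen double bond at the start, and both have a nitrogen among the reacting atoms. They part in much else. One opens a three-membered ring and the other closes a five-membered one. One starts free of formal charges, the other with two that are gone at the end. One turns its hydroxyl group into an aldehyde, the other keeps its hydroxyl group untouched. One breaks two bonds and forms one; the other forms one and breaks none.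

Read side by side, in the first reaction a hydrogen is among the atoms whose bonds form or break, in the second reaction none is; both start from one molecule and end as one. The level is ωB97M-V/def2-TZVP on geometries from B3LYP-D3(BJ)/def2-SVP in the gas phase throughout; each barrier is counted from the minimum at the reactant end of the path. Temperature 298.15 K; zero-point and thermal terms from a frequency calculation at B3LYP-D3(BJ)/def2-SVP. The first reaction's barrier in kcal/mol: electronic energy 3.9; with zero-point energy 2.5; enthalpy 2.1; free energy (harmonic, 1 atm) 3.3; free energy (low modes after Grimme, 1 M) 3.0. From electronic energy to free energy, the second reaction's barrier in kcal/mol reads 4.1 (electronic energy), 4.1 (zero-point energy added), 3.3 (enthalpy), 5.3 (free energy, harmonic, 1 atm), 5.0 (free energy, low modes after Grimme, 1 M). From 1 atm to 1 M neither free-energy barrier moves: in each reaction one species becomes one saddle point. What is left of the last step once the standard state is set aside, -0.3 in the first reaction and -0.3 kcal/mol in the second, is the low modes' treatment after Grimme.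

Putting the ring opening beside the ring closure, in electronic energy the two barriers lie within 1.0 kcal/mol of each other; in free energy (low modes after Grimme, 1 M) the second reaction's is the higher by 2.0 kcal/mol. Next, for the hydrogen shift and the ring closure in turn, zero-point energy shifts the first reaction's barrier by -1.4 and the second reaction's by 0.0 kcal/mol; 1.4 kcal/mol lies between the two steps, and the lower one is the first reaction's. Recall the bonds to hydrogen counted off the drawings: the first reaction has seven modes above 2,500 cm-1 in the reactant and six at the saddle point; the second has nine and nine; in both the first count equals the number of bonds to hydrogen atoms. Dividing the stretches of bonds to hydrogen from everything else, of the two zero-point steps the modes above 2,500 cm-1 give -4.7 in the first reaction and -0.2 kcal/mol in the second, 4.5 kcal/mol apart, the lower in the first reaction; all other modes together give +3.3 in the first and +0.2 kcal/mol in the second. For a hydrogen shift placed beside a ring closure between carbons, the zero-point step is the lower where a hydrogen is among the atoms whose bonds form or break, as in 79 of 100 pairs of this kind. The modes above 2,500 cm-1 are the stretches of the bonds to hydrogen; in the first reaction the hydrogen whose bond breaks has no such stretch at the saddle point, and that stretch's zero-point energy comes off the barrier. Hydrogen shifts from a hydroxyl oxygen to a nitrogen form a family of their own: among the 250 reactions from one molecule, where a hydrogen goes from oxygen to nitrogen, the zero-point step has a median of -3.2 and its first and last tenth at -4.1 and -2.3 kcal/mol: the first reaction's, -1.4 kcal/mol, lies above the last. For the carbon-carbon ring closure, the second reaction's zero-point step, 0.0 kcal/mol, lies above the last tenth of the 5,257 reactions from one molecule with no hydrogen among the atoms whose bonds form or break: median -1.9, first and last tenth -3.3 and -0.8 kcal/mol.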